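`Br[C:4]#[N+:8][O-:9].COC[C:2](C)=[S:1]>>COC[C@:2]1(C)[O:9][N:8]=[C:4](Br)[S:1]1` and `Br[C:4]#[N+:8][O-:9].C[C:2](C)=[S:1]>>C[C:2]1(C)[O:9][N:8]=[C:4](Br)[S:1]1`.

One class holds both reactions shown: taken from left to right as drawn, either one is a 1,3-dipolar cycloaddition of a nitrile oxide to a thiocarbonyl group.

Same in both: the left-hand side holds the nitrile oxide `[O-:9][N+:8]#[C:4]Br`, with bromine on C4, C4 triple-bonded to N8 and N8 bonded to O9, plus a thiocarbonyl compound whose C2 is double-bonded to S1. The right-hand side of each is one molecule, a five-membered ring running C2, O9, N8, C4, S1 and back to C2. Two new bonds stand there: C4-S1 and O9-C2 form. No bond is gone outright. C4-N8 is triple on the left and double on the right, and S1-C2 drops to a single bond. The formal charges on N8 and O9 are absent on the right. Now the one change between the two. In the methoxymethyl member, C2 carries a methoxymethyl group (`COC[C:2](C)=[S:1]` on the left, `COC[C@:2]1(C)[O:9][N:8]=[C:4](Br)[S:1]1` on the right); in the methyl member, that place holds a methyl group (`C[C:2](C)=[S:1]`, then `C[C:2]1(C)[O:9][N:8]=[C:4](Br)[S:1]1`). The varied group sits directly on C2, an atom whose bonds change, on both sides: on the thiocarbonyl carbon at the left, on the ring carbon between O9 and S1 at the right. The oxygen of the methoxymethyl group is two bonds away from C2.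

Reaction energies are ranked with their signs, the more negative being the lower, and not ranked at 1.0 kcal/mol or less apart; reactants and products keep their gas-phase structures, and the solvent model is applied to these in a single-point calculation; one definition serves both members: right-hand side less left-hand side, taken between the separate, relaxed molecules of the two sides; neither the kind of energy nor the level changes: each number is an electronic reaction energy at B3LYP-D3(BJ)/def2-SVP.

In the gas phase the methoxymethyl member shows a reaction energy of -47.5 kcal/mol, the methyl member one of -46.4 kcal/mol: a difference of 1.1 kcal/mol, and the methoxymethyl member lies lower.

In a conductor-like polarizable continuum model of toluene, -46.3 kcal/mol is computed as the reaction energy of the methoxymethyl member, -45.4 kcal/mol as that of the methyl member: too close to call, the difference being 0.9 kcal/mol.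

The difference, the methyl member's reaction energy less the methoxymethyl member's, is itself a reaction energy: that of a formal exchange, the methyl member's reaction run forwards and the methoxymethyl member's run backwards.

On going from the gas phase to the conductor-like model of toluene the reaction energy of the methoxymethyl member shifts by +1.2 kcal/mol, the one of the methyl member by +1.0 kcal/mol; the difference was +1.1 kcal/mol and becomes +0.9 kcal/mol: a change of 0.2 kcal/mol.

For 83 pairs from 59 reactions of the class, this change of medium shifts a reaction energy by 1.0 kcal/mol and the difference within a pair by 0.1 kcal/mol, median sizes; in eight pairs out of ten the difference changes by at most 0.5 kcal/mol; a lower member is named in the gas phase in 55 pairs; in the conductor-like model of toluene that member stays lower in 53, gives way in none, and the call is too close in 2; this pair was itself counted.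

On a further pair from this class, take the difference as it stands in the gas phase and use that value in the conductor-like model of toluene: eight pairs out of ten stay within 0.5 kcal/mol; the lower member stays the lower in 53 of 55 pairs that can be ranked; for a single reaction energy the median shift is 1.0 kcal/mol, two times the difference's 0.1 kcal/mol or more; the counts compare one setting with the other and give no verdict on the continuum model.

This pair: a change of 0.2 kcal/mol in the difference, within the 0.5 kcal/mol that covers eight pairs in ten; and a ranking is possible in the gas phase (the methoxymethyl member lower) but not in the conductor-like model of toluene.

How often such an estimate holds was counted on some computed cases of the class; for further cases it may hold less often.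

The gas-phase reaction energies are better taken from ωB97M-V/def2-TZVP, which on the same geometries gives -55.0 kcal/mol for the methoxymethyl member and -54.4 kcal/mol for the methyl member.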